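`O=[C:3]=[CH:2]Br.C[CH:9]=[O:1]`

Both reactions take `O=[C:3]=[CH:2]Br`, add it to the carbon-oxygen double bond of an aldehyde, and end in a four-membered ring that carries bromine. Two bonds form in each, C2-C9 and C3-O1, and C2-C3 and C9-O1 each drop to a single bond. All of that is common ground, and it can be read off the drawings.

One thing differs. The methyl group on C9 of `C[CH:9]=[O:1]` is a trifluoromethyl group on C9 of `[O:1]=[CH:9]C(F)(F)F`. The group stands directly on a reacting atom: C9 is the carbon that receives the new bond C2-C9.

What has to be known, then? Does this one exchange change the barrier at all, and in which direction? Does its effect stay at C2-C9, or does it reach C3-O1 as well? A claim on any of this needs numbers, and the barrier comes first. The level is ωB97M-V/def2-TZVP//B3LYP-D3(BJ)/def2-SVP in the gas phase and the energies are given in electronic energy, unless something else is named; a barrier is counted from the separated molecules. From the methyl member to the trifluoromethyl member the barrier in electronic energy above the separated molecules at ωB97M-V/def2-TZVP//B3LYP-D3(BJ)/def2-SVP in the gas phase goes down by 2.9 kcal/mol, from 19.6 kcal/mol to 16.7 kcal/mol.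

That number covers the whole step, and it is silent on the bonds. Each transition state has to be inspected on its own terms. By bond order is meant the Wiberg bond order in the IAO basis, by charge the IAO charge, at B3LYP-D3(BJ)/def2-SVP.

Begin at the site of the exchange: how far has C2-C9 come? In the optimised structures, the share of its change in bond order that C2-C9 has made at the transition state of the methyl member, 28%, is smaller than that at the transition state of the trifluoromethyl member, 40%. And the other new bond, C3-O1? Here the share of its change in bond order that C3-O1 has made at the transition state of the methyl member, 39%, is larger than that at the transition state of the trifluoromethyl member, 21%. Which of the two has come further in the trifluoromethyl member? The calculation finds that at the transition state of the trifluoromethyl member, C3-O1 is less advanced than C2-C9. How far along the path do the two structures stand? Computed for both, the transition state is early in both members.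

What charge sits on C9, the atom bearing the group? Here the charge on C9 at the transition state of the methyl member, 0.25 e, is more positive than that at the transition state of the trifluoromethyl member, 0.18 e. And on the two ends of the other new bond? At those atoms, the charge on O1 at the transition state of the methyl member, -0.39 e, is more positive than that at the transition state of the trifluoromethyl member, -0.47 e, and the charge on C3 at the transition state of the methyl member, 0.45 e, is more negative than that at the transition state of the trifluoromethyl member, 0.51 e.

Where does each step end? In the calculation, the reaction energy in electronic energy between the separate, relaxed molecules of the two sides at ωB97M-V/def2-TZVP//B3LYP-D3(BJ)/def2-SVP in the gas phase for the trifluoromethyl member, -38.8 kcal/mol, is lower than that for the methyl member, -36.5 kcal/mol.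

Does the order of the two barriers hang on the method? A second reading comes from the geometry calculations, where the barrier in electronic energy above the separated molecules at B3LYP-D3(BJ)/def2-SVP in the gas phase for the trifluoromethyl member, 13.4 kcal/mol, is lower than that for the methyl member, 15.7 kcal/mol.

Does the share of change in C3-O1 go along with the barrier here?

In this pair the lower barrier in electronic energy above the separated molecules at ωB97M-V/def2-TZVP//B3LYP-D3(BJ)/def2-SVP in the gas phase goes with the smaller share of its change in bond order that C3-O1 has made at the transition state.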